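`C[SiH:6](C)[CH2:8][C:1](c1cccc(C#N)c1)=[O:9]`

Si6-O9 is the bond to make and Si6-C8 is the bond to break, and the drawing that carries them is `C[SiH:6](C)[CH2:8][C:1](c1cccc(C#N)c1)=[O:9]>>C[SiH:6](C)[O:9][C:1](c1cccc(C#N)c1)=[CH2:8]`. The step drawn here, read from left to right, is a 1,3-shift of a silyl group from carbon to oxygen.

The reactant `C[SiH:6](C)[CH2:8][C:1](=[O:9])c1cccc(C#N)c1` is an aryl ketone. Its carbonyl carbon C1 holds the oxygen O9 by a double bond and has two other neighbours: a benzene ring and the methylene carbon C8. That benzene ring carries a cyano group meta to C1. C8 bears two hydrogens and the silicon Si6, and Si6 bears two methyl groups and one hydrogen. The four reacting atoms therefore make an open chain, running from Si6 through C8 and C1 to O9, with silicon at one end and the carbonyl oxygen at the other. Silicon and O9 share no bond in this molecule.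

Four bonds change across the arrow. Si6-O9 forms and Si6-C8 breaks, so the silicon group leaves carbon and ends up on oxygen. C8-C1 rises to a double bond, and C1-O9 drops to a single bond. The product `[CH2:8]=[C:1]([O:9][SiH:6](C)C)c1cccc(C#N)c1` is a silyl enol ether. Its new features are a terminal methylene at C8, double-bonded to C1, and an oxygen O9 that now links C1 to silicon. C1 keeps the aryl ring, with the cyano group in its meta position, and Si6 keeps its two methyl groups and its hydrogen.

B3LYP-D3(BJ)/def2-SVP, gas phase, for energies, geometries and harmonic frequencies alike; in this class one molecule passes through the saddle point, and both barriers count from the reactant at its lowest located minimum. Added here is the change in zero-point energy, the energy that a molecule's vibrations keep even at absolute zero. The barrier goes from 33.9 kcal/mol in electronic energy to 32.9 kcal/mol with zero-point energy: by -1.0 kcal/mol. 135 reactions of the class are counted: their median correction is -1.0 kcal/mol, and four of five run from -1.2 kcal/mol to -0.8 kcal/mol. What to try on a further reaction of the class: take off 1.0 kcal/mol, allow a margin of 0.2 kcal/mol; at least four cases in five stayed inside that. Here: 32.9 kcal/mol with the median correction, 32.9 kcal/mol by the calculation: 0.0 kcal/mol apart, inside the margin.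

How often such an estimate holds was counted on some computed cases of the class; for further cases it may hold less often.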